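In `O=C[C:6]#[N+:9][S-:5]` a formyl group sits on C6, C6 is triple-bonded to N9, and N9 carries S5. In `CC(=O)c1ccc([C:7]#[CH:2])cc1` an aryl ring with a para acetyl group sits on C7, and C2 carries a hydrogen. Product to keep in mind: `CC(=O)c1ccc(-[c:7]2[c:6](C=O)[n:9][s:5][cH:2]2)cc1`, with a five-membered ring holding one nitrogen and one sulfur. C6-C7 forms and S5-C2 forms, and the triple bonds C6-N9 and C7-C2 end up as ring bonds.

The step drawn here, read from left to right, is a 1,3-dipolar cycloaddition of a nitrile sulfide to an alkyne.

First the forecast, from the structures alone. The forecaster reasoned that this dipole should be fragile, with a weak nitrogen-sulfur linkage and a poorly stabilized negative charge on sulfur. It reasoned that such a dipole should react readily with a terminal alkyne, and that the aryl conjugation and the formyl group should each shave something off the barrier. For the reaction energy the forecaster expected a strongly negative value. It reasoned that the dipole should be a high-energy species, that the alkyne would give up a weak pi bond, and that the product would gain two new sigma bonds plus the stabilization of its ring.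

Now the calculation, where energies are given in electronic energy at ωB97M-V/def2-TZVP//B3LYP-D3(BJ)/def2-SVP in the gas phase, unless something else is named, and a barrier is counted from the separated molecules. The saddle point sits at a barrier in electronic energy above the separated molecules at ωB97M-V/def2-TZVP//B3LYP-D3(BJ)/def2-SVP in the gas phase that comes to 9.8 kcal/mol. The blind forecast of 9.0 kcal/mol for the barrier in electronic energy above the separated molecules at ωB97M-V/def2-TZVP//B3LYP-D3(BJ)/def2-SVP in the gas phase came out 0.8 kcal/mol too low, which counts as a hit.

Next question: which zero? Starting from the minimum at the reactant end, the same saddle point has a barrier in electronic energy above the complex of the two partners at ωB97M-V/def2-TZVP//B3LYP-D3(BJ)/def2-SVP in the gas phase that comes to 17.2 kcal/mol. Counted from the complex of the two partners the barrier in electronic energy at B3LYP-D3(BJ)/def2-SVP in the gas phase is 9.8 kcal/mol higher than counted from the separated molecules. Keep basis-set superposition in mind: with a double-zeta basis, partners that sit close use each other's basis functions, so the complex and the saddle point both come out a few kcal/mol too low relative to the separated molecules.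

On to the levels. Keeping the structures of the saddle point and of the minima on both sides as B3LYP-D3(BJ)/def2-SVP gave them, the barrier in electronic energy above the separated molecules in the gas phase is 5.9 kcal/mol at B3LYP-D3(BJ)/def2-SVP, 14.2 kcal/mol at B3LYP/6-31G(d), 5.4 kcal/mol at PBE0-D3(BJ)/def2-SVP, 11.6 kcal/mol at ωB97X-D/6-311+G(d,p) and 9.8 kcal/mol at ωB97M-V/def2-TZVP. Taking these one by one, set against B3LYP-D3(BJ)/def2-SVP, B3LYP/6-31G(d)//B3LYP-D3(BJ)/def2-SVP raises the barrier, counted from the separated molecules, by 8.3 kcal/mol, both in electronic energy in the gas phase. Next, set against B3LYP-D3(BJ)/def2-SVP, PBE0-D3(BJ)/def2-SVP//B3LYP-D3(BJ)/def2-SVP moves the barrier, counted from the separated molecules, by 0.5 kcal/mol, which counts as about the same, both in electronic energy in the gas phase. Third in the comparison, set against B3LYP-D3(BJ)/def2-SVP, ωB97X-D/6-311+G(d,p)//B3LYP-D3(BJ)/def2-SVP raises the barrier, counted from the separated molecules, by 5.7 kcal/mol, both in electronic energy in the gas phase.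

Two solvents remain. For acetonitrile, going from the gas phase to a conductor-like polarizable continuum model of acetonitrile at B3LYP-D3(BJ)/def2-SVP, in electronic energy, raises the barrier, counted from the separated molecules, by 1.6 kcal/mol, and going from the gas phase to the SMD (solvation model based on density) continuum model of acetonitrile at B3LYP-D3(BJ)/def2-SVP, in electronic energy, raises the barrier, counted from the separated molecules, by 2.6 kcal/mol. For toluene, going from the gas phase to a conductor-like polarizable continuum model of toluene at B3LYP-D3(BJ)/def2-SVP, in electronic energy, moves the barrier, counted from the separated molecules, by 0.9 kcal/mol, which counts as about the same, and going from the gas phase to the SMD (solvation model based on density) continuum model of toluene at B3LYP-D3(BJ)/def2-SVP, in electronic energy, raises the barrier, counted from the separated molecules, by 2.4 kcal/mol.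

Where the step leads. The path ends with a -84.9 kcal/mol reaction energy in electronic energy between the minima at the two ends of the path at ωB97M-V/def2-TZVP//B3LYP-D3(BJ)/def2-SVP in the gas phase. The same minima show a -73.8 kcal/mol reaction energy in electronic energy between the minima at the two ends of the path at B3LYP-D3(BJ)/def2-SVP in the gas phase. The two sides as free molecules show a -92.2 kcal/mol reaction energy in electronic energy between the separate, relaxed molecules of the two sides at ωB97M-V/def2-TZVP//B3LYP-D3(BJ)/def2-SVP in the gas phase. The blind forecast of -76.0 kcal/mol for the reaction energy in electronic energy between the separate, relaxed molecules of the two sides at ωB97M-V/def2-TZVP//B3LYP-D3(BJ)/def2-SVP in the gas phase came out 16.2 kcal/mol too high.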